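`N#C[C@H]1[C@H](C(F)(F)F)[C@@H:4]2[CH:2]=[CH:1][C@H:3]1[C:6](=O)[O:8]2`

Let us begin with what the drawing hands us. The ester group, C6 and O8, bridges C3 and C4: the carbonyl carbon C6 sits on C3, and the ring oxygen O8 sits on C4. C1 and C2 carry the double bond between those two bridgeheads. The cyano group sits on the ring carbon next to C3, and the trifluoromethyl group sits on the ring carbon next to C4. We write the step out in full: `N#C[C@H]1[C@H](C(F)(F)F)[C@@H:4]2[CH:2]=[CH:1][C@H:3]1[C:6](=O)[O:8]2>>O=[C:6]=[O:8].N#C[C@H]1[C@H](C(F)(F)F)[CH:4]=[CH:2][CH:1]=[CH:3]1`.

The step drawn here, read from left to right, is a retro-Diels-Alder loss of carbon dioxide from the bicyclic adduct of a 2-pyrone and an alkene.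

Two bonds break, C3-C6 and C4-O8. C1-C2 drops to a single bond, while C3-C1, C2-C4 and O8-C6 each rise to a double bond.

What should we look for? The forecaster thought the cyano and trifluoromethyl groups would be spectators, and it expected any unevenness to come from the bridge itself. The forecaster reasoned that C4-O8 would be the weaker of the two breaking bonds. It reasoned that polarization would assist its cleavage, with C4 sharing allylic cation character with C2 and C1. The forecaster expected C3-C6 to lag because the carbonyl would have to become the linear cumulene. It pictured a single concerted event with no intermediate. The transition state should lie roughly midway, with both bonds clearly stretched and the diene unfinished. The forecaster argued that two sigma bonds would have to weaken before the new pi bonds could pay back. That debt should set the height of the barrier.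

Now we walk the path. The setting, unless another is named: electronic energy, B3LYP-D3(BJ)/def2-SVP, the gas phase, with a barrier measured from the minimum at the reactant end of the path. The bond orders are of Wiberg's kind, in the IAO basis.

We put a finger on C3-C6 and C4-O8: at 26% of the stretch of the path in which the bonds change, the electronic energy at B3LYP-D3(BJ)/def2-SVP in the gas phase is 24.4 kcal/mol above the minimum at the reactant end of the path, with C3-C6 at 1.59 Å (bond order 0.86), C4-O8 at 1.91 Å (0.63).

Where does the transition state lie? The transition state is reached at 51% of the stretch of the path in which the bonds change. The blind forecast that the transition state would be central holds: judged by how far the bond changes have come at the transition state, 53% on average (under 40% early, over 60% late), the transition state is central; the per cent of the stretch says where it lies on the way, which is another measure.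

How high is the pass? The calculation gives a barrier of 40.0 kcal/mol above the minimum at the reactant end of the path, in electronic energy at ωB97M-V/def2-TZVP//B3LYP-D3(BJ)/def2-SVP in the gas phase. Beside it stands a barrier of 33.3 kcal/mol above the minimum at the reactant end of the path, in electronic energy at B3LYP-D3(BJ)/def2-SVP in the gas phase. The blind forecast of 30.0 kcal/mol for the barrier in electronic energy above the minimum at the reactant end of the path at B3LYP-D3(BJ)/def2-SVP in the gas phase lies 3.3 kcal/mol under the calculated value.

Do C3-C6 and C4-O8 change together or one after the other? C4-O8 has made half of its change by 39% of the stretch of the path in which the bonds change, and C3-C6 has made half of its change by 58% of that stretch. The blind forecast that C4-O8 would change before C3-C6 along the path holds: along the path C4-O8 changes before C3-C6.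

On the shape of the path, the forecast that the path would run in one stage holds: the path has a single stage.

Now we return to C3-C6 and C4-O8: at 77% of the stretch of the path in which the bonds change, the electronic energy at B3LYP-D3(BJ)/def2-SVP in the gas phase is 23.7 kcal/mol above the minimum at the reactant end of the path, with C3-C6 at 2.11 Å (bond order 0.23), C4-O8 at 2.32 Å (0.07).

From the point at 77% of that stretch the energy has 34.0 kcal/mol yet to fall to the minimum at the product end of the path. The step as a whole has a reaction energy of -10.3 kcal/mol between the minima at the two ends of the path, in electronic energy at B3LYP-D3(BJ)/def2-SVP in the gas phase.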